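Look at the two molecules as drawn before you think about any energy. The first, `Br[c:2]1[cH:5][cH:1]o[cH:8]1`, is a five-membered ring with one oxygen; C1 and C8 are the two carbons next to that oxygen, and the bromine sits on C2, the neighbour of C8. The second, `O=C1C=C(F)C(=O)[CH:4]=[CH:6]1`, is a six-membered ring with two carbonyl groups. C4 and C6 are joined by a double bond, each of them stands next to a carbonyl carbon, and the fluorine sits on the other double bond of the ring. What has to happen? C1-C4 forms and C8-C6 forms, which gives `O=C1C=C(F)C(=O)[C@H]2[C@@H]1[C@@H]1O[C@H]2C=C1Br`, with the oxygen as a bridge. At the endo saddle point the reacting atoms make a ring of six atoms.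

What would you say about the height of the climb from the structures alone? The forecaster reasoned that the oxygen ring should be a reluctant partner, since it would have to give up the stabilisation of its cyclic pi system. It thought that the bromine would make the ring a somewhat poorer donor. The forecaster argued that the two carbonyl groups and the fluorine should make the other ring a strong acceptor, so it expected a barrier of middling height. For the reaction energy, the forecaster reasoned that trading two pi bonds for two sigma bonds should release energy, but that the lost stabilisation and the oxygen bridge would take back part of it.

Now you need a convention: energies are given in electronic energy at ωB97M-V/def2-TZVP//B3LYP-D3(BJ)/def2-SVP in the gas phase, unless something else is named, and a barrier is counted from the separated molecules. For this saddle point the calculation finds a barrier of 13.0 kcal/mol in electronic energy above the separated molecules at ωB97M-V/def2-TZVP//B3LYP-D3(BJ)/def2-SVP in the gas phase. The blind forecast of 16.0 kcal/mol for the barrier in electronic energy above the separated molecules at ωB97M-V/def2-TZVP//B3LYP-D3(BJ)/def2-SVP in the gas phase came out 3.0 kcal/mol too high. On the energy between the two sides: the blind forecast of -13.0 kcal/mol for the reaction energy in electronic energy between the separate, relaxed molecules of the two sides at ωB97M-V/def2-TZVP//B3LYP-D3(BJ)/def2-SVP in the gas phase came out 1.8 kcal/mol too high, which counts as a hit.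

Is that the only barrier you can quote? Walk through the kinds of energy. With the zero-point term you have a barrier of 14.1 kcal/mol in electronic energy with zero-point energy above the separated molecules at ωB97M-V/def2-TZVP//B3LYP-D3(BJ)/def2-SVP in the gas phase. Next comes a barrier of 13.6 kcal/mol in enthalpy above the separated molecules at ωB97M-V/def2-TZVP//B3LYP-D3(BJ)/def2-SVP in the gas phase. The step to free energy is of another size: going from electronic energy to free energy (harmonic, 1 atm) at B3LYP-D3(BJ)/def2-SVP in the gas phase raises the barrier, counted from the separated molecules, by 14.7 kcal/mol. Treating the low modes differently leaves you with a barrier of 28.4 kcal/mol in free energy (low modes after Grimme, 1 atm) above the separated molecules at ωB97M-V/def2-TZVP//B3LYP-D3(BJ)/def2-SVP in the gas phase. The standard state of a free energy for dissolved species is a fixed reference concentration of one mole per litre for every species, in place of a reference pressure. On that footing the optimised structures yield a barrier of 26.5 kcal/mol in free energy (low modes after Grimme, 1 M) above the separated molecules at ωB97M-V/def2-TZVP//B3LYP-D3(BJ)/def2-SVP in the gas phase.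

And what if you keep the geometries and change the level? Side by side, the barrier in electronic energy above the separated molecules in the gas phase, always with the saddle point and the minima on both sides as optimised at B3LYP-D3(BJ)/def2-SVP, comes to 10.3 kcal/mol at B3LYP-D3(BJ)/def2-SVP, 5.9 kcal/mol at PBE0-D3(BJ)/def2-SVP, 9.1 kcal/mol at PBE0-D3(BJ)/def2-TZVP, 15.8 kcal/mol at ωB97X-D/def2-TZVP and 13.0 kcal/mol at ωB97M-V/def2-TZVP.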